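Start with the drawing: `Cc1ccc([C:8]2=[CH:5][C@@H:3]([SiH3:1])[CH:9]=[CH:4]2)cc1>>Cc1ccc([C:8]2=[CH:4][C@H:9]([SiH3:1])[CH:3]=[CH:5]2)cc1`.

The forecaster thought that the silicon on C3 would slide across to C9 while the double bonds walked one position around the ring. The step drawn here, read from left to right, is a [1,5]-sigmatropic shift of a silyl group around a cyclopentadiene ring.

I read the drawing for myself and commit to it. The ring has five carbons. C3 is the sole saturated ring carbon of the reactant, and it carries the silyl group. C3 is joined to C5 and to C9. C8 carries the methylphenyl group. C8 is bonded to C5 and to C4. C8-C5 and C9-C4 are drawn as double bonds. On the right of the arrow the silyl group stands on C9. So Si1-C9 forms and Si1-C3 breaks. C3-C5 rises to a double bond, and so does C4-C8. C9-C4 drops to a single bond, and so does C8-C5. That settles the connectivity. Now for what the forecaster made of it.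

The forecaster reasoned that C8 would lie one carbon away from C3 on one side and one carbon away from C9 on the other. The forecaster concluded that reactant and product should be mirror arrangements of one substitution pattern. It reasoned that the two ends should then match in energy. It argued that such a match would force a central transition state. The forecaster pictured the silicon bridging C3 and C9 almost evenly above the ring face. In the forecaster's view, central meant that the two silicon distances should be equal.

The height of the climb comes next. The forecaster reasoned that a silyl group should migrate readily on this ring. It thought that the silicon-carbon bond would be long and polarizable. It argued that silicon could accept partial bonding from two carbons at once through its diffuse orbitals. It expected the ring carbons to gain pentadienyl-like delocalization while the silicon was half-transferred. It judged that the methylphenyl group on C8 should change the barrier little because it would be remote from the migration terminus. From all that it expected to name one figure in free energy.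

The lengths would come from the same picture. The forecaster expected Si1-C3 and Si1-C9 to be stretched from a normal silicon-carbon single bond by the same amount.

Now the calculation. Barriers are counted from the reactant at its lowest located minimum; unless something else is named they are given in free energy (low modes after Grimme, 1 M), in the gas phase, at ωB97M-V/def2-TZVP//B3LYP-D3(BJ)/def2-SVP. I take the two ends of the step and find a reaction energy in free energy (low modes after Grimme, 1 M) between the separate, relaxed molecules of the two sides at ωB97M-V/def2-TZVP//B3LYP-D3(BJ)/def2-SVP in the gas phase that comes to 0.0 kcal/mol. Then the climb between them: the calculation arrives at a barrier in free energy (low modes after Grimme, 1 M) above the reactant at its lowest located minimum at ωB97M-V/def2-TZVP//B3LYP-D3(BJ)/def2-SVP in the gas phase that comes to 12.9 kcal/mol. The blind forecast of 15.5 kcal/mol for the barrier in free energy (low modes after Grimme, 1 M) above the reactant at its lowest located minimum at ωB97M-V/def2-TZVP//B3LYP-D3(BJ)/def2-SVP in the gas phase lies 2.6 kcal/mol over the calculated value.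

Geometry next, one bond at a time. I begin with the breaking bond and read Si1-C3 measuring 1.92 Å at the reactant end of the path. The saddle point has Si1-C3 measuring 2.16 Å at the transition state. The forecast of 2.30 Å for Si1-C3 is 0.14 Å longer than the calculated value and counts as a hit.

I go over to the new bond. The far side of the path has Si1-C9 measuring 1.92 Å at the product end of the path. The saddle point gives Si1-C9 measuring 2.16 Å at the transition state. The forecast of 2.30 Å for Si1-C9 is 0.14 Å longer than the calculated value and counts as a hit.

Lengths alone leave me short of the electronic picture, so I turn to bonding. Bond orders are Wiberg bond orders in the IAO basis and charges are IAO charges, at B3LYP-D3(BJ)/def2-SVP. The two silicon contacts at the saddle point carry a bond order of 0.43 for Si1-C9 at the transition state and a bond order of 0.43 for Si1-C3. The ring bonds around C3 and C9 come next, with a bond order of 1.35 for C3-C5 and a bond order of 1.35 for C9-C4. The pair around C8 has a bond order of 1.39 for C4-C8 and a bond order of 1.39 for C8-C5.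

What about the charges on the two ring carbons? The reactant end has C3 with a charge of -0.35 e at the reactant end of the path and C9 with a charge of -0.16 e. The saddle point has C3 with a charge of -0.24 e at the transition state and C9 with a charge of -0.24 e. The silicon goes beside them, and I write down Si1 with a charge of 0.65 e at the reactant end of the path and Si1 with a charge of 0.68 e at the transition state.

How far have the two silicon bonds come? Si1-C9 has made 50% of its change in bond order. Si1-C3 has made 50% of its change in bond order. On average the two forming and breaking bonds stand at 50% of their change in bond order. As for the shape of the route, the path runs in one stage. Last comes the position of the saddle point. The blind forecast that the transition state would be central holds: the transition state is central.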